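`C[CH:1]=[N+:3]=[N-:5].Clc1cccc(C[C:7]#[CH:2])c1>>C[C@@H:1]1[N:3]=[N:5][CH:2]=[C:7]1Cc1cccc(Cl)c1`

`[CH2:1]=[N+:3]=[N-:5].Clc1cccc(C[C:7]#[CH:2])c1>>Clc1cccc(C[C:7]2=[CH:2][N:5]=[N:3][CH2:1]2)c1`

Each of the two reactions drawn here, read from left to right, is a 1,3-dipolar cycloaddition of a diazo compound to an alkyne.

The single change between the two: the methyl member has a methyl group on C1, and the hydrogen member has a hydrogen in that place. Nothing else in the drawings differs. The diazo compound is diazoethane in the methyl member and diazomethane in the hydrogen member. Each is a three-atom chain running from C1 through the central N3 to the terminal N5, with the plus charge on N3 and the minus charge on N5. The partner in both is the same terminal alkyne: C2 is the end carbon with its hydrogen, and C7 is the inner alkyne carbon, linked through a methylene to a meta-chlorophenyl ring. For both members, C1-C7 forms and N5-C2 forms, and no bond breaks as drawn. C1-N3 drops to a single bond, and C7-C2 is drawn triple on the left and double on the right. The changed group stands directly on C1, a reacting atom and one end of a new bond. The products are neutral five-membered rings of C1, N3, N5, C2 and C7, with double bonds at N3-N5 and C7-C2. In the methyl member's product, C1 is a stereocentre, drawn as one configuration. In the hydrogen member's product, C1 is a ring methylene.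

The numbers compared are electronic energies in the gas phase; no structure is optimised anew for either level: the geometries are those of B3LYP-D3(BJ)/def2-SVP; two barriers that lie 1.0 kcal/mol or less apart count as too close to call; a barrier means, for both members, the height above the separated molecules.

At M06-2X/def2-TZVP one finds a barrier of 15.7 kcal/mol for the methyl member and of 18.1 kcal/mol for the hydrogen member: the methyl member has the lower one, by 2.4 kcal/mol.

For the methyl member the barrier at ωB97M-V/def2-TZVP is 13.9 kcal/mol, for the hydrogen member it is 16.6 kcal/mol, a gap of 2.7 kcal/mol with the methyl member as the lower.

The change from M06-2X/def2-TZVP to ωB97M-V/def2-TZVP moves the methyl member's barrier by -1.8 kcal/mol and the hydrogen member's by -1.5 kcal/mol; the hydrogen member's barrier less the methyl member's makes a gap of +2.4 kcal/mol before the change and of +2.7 kcal/mol after, a move of 0.3 kcal/mol.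

Among 329 counted pairs that 315 reactions of the class form, 1.7 kcal/mol is the median size of a barrier's move and 0.2 kcal/mol that of a gap's; eight of ten gaps move by 0.5 kcal/mol or less; among the 252 pairs with a called gap at M06-2X/def2-TZVP the order is the same at ωB97M-V/def2-TZVP for 239, the other way round for none and too close to call for 13; this pair is among those counted.

With a further pair of the class in view, what the gap is at M06-2X/def2-TZVP serves as the estimate at ωB97M-V/def2-TZVP, and 0.5 kcal/mol is what eight of ten keep within; a barrier by itself moves by 1.7 kcal/mol in the median, at least twice as far as a gap (0.2 kcal/mol); how true either level is lies outside these numbers.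

The gap of this pair moves by 0.3 kcal/mol, which lies within the 0.5 kcal/mol of eight in ten; the pair's order holds: the methyl member has the lower barrier at M06-2X/def2-TZVP and at ωB97M-V/def2-TZVP.

How often such an estimate holds was counted on some computed cases of the class; for further cases it may hold less often.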